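Take the reaction as drawn, `CN(C)C(=O)[C@@H:2]1[CH2:9][CH2:5][C:7]1=O>>CN(C)C(=O)[CH:2]=[CH2:9].O=[C:7]=[CH2:5]`, and read off what sits on the reacting atoms. The step drawn here, read from left to right, is a [2+2] cycloreversion of a cyclobutanone to a ketene and an alkene. What does C2 carry? It carries one hydrogen and the dimethylamide group, joined through that group's carbonyl carbon, and C2 is a stereocentre as drawn. What about its neighbours? C7 is the ketone carbon, with its oxygen doubly bonded, while C9 and C5 are methylene carbons. The four-membered ring holds C2, C9, C5 and C7 in that order. Which bonds break? You lose two opposite ring bonds, C5-C9 and C2-C7. Each of the other two ring bonds, C5-C7 and C9-C2, rises to a double bond. What is new on the right? You now have two molecules: in the ketene `[CH2:5]=[C:7]=O`, C7 bears its oxygen and a double bond to the methylene carbon C5; in the alkene `[CH2:9]=[CH:2]C(=O)N(C)C`, C2 bears the dimethylamide group, its hydrogen and a double bond to the methylene carbon C9. Both barriers are electronic energies in the gas phase, counted from the reactant at its lowest located minimum, on geometries from B3LYP-D3(BJ)/def2-SVP. This step's barrier reads 50.3 kcal/mol at B3LYP-D3(BJ)/def2-SVP and 46.4 kcal/mol at B3LYP-D3(BJ)/def2-TZVP, a move by -3.9 kcal/mol. The class's own record, 44 steps computed alike: a median move of -3.5 kcal/mol, eight of ten from -4.3 kcal/mol to -3.1 kcal/mol: this step lies inside that span. What to allow for on a next step of this class computed alike: 0.8 kcal/mol around the barrier at B3LYP-D3(BJ)/def2-SVP with the class's median added, as in eight of ten or more of these steps. If nothing is added, this step's barrier at B3LYP-D3(BJ)/def2-SVP is 3.9 kcal/mol off the one at B3LYP-D3(BJ)/def2-TZVP; adding the median gives 46.8 kcal/mol and leaves 0.4 kcal/mol: within the allowance. This step belongs to the 44 steps counted.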